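How high is the climb from the drawn reactant to the drawn product? The step runs `C[Si](C)(C)O[C@H:4]1[CH:6]=[CH:3][O:9]1>>C[Si](C)(C)O/[CH:4]=[CH:6]/[CH:3]=[O:9]`. The step drawn here, read from left to right, is a four-electron ring opening of a 2H-oxete. The reactant holds a four-membered ring with one oxygen atom in it, and the product is an open chain. The trimethylsilyloxy group stands on C4, which is bonded to O9, and the ring double bond joins C3 and C6. To reach the product, O9-C4 breaks, O9-C3 rises to a double bond, C6-C4 rises to a double bond, and C3-C6 drops to a single bond.

The saddle point needs a look: how long has O9-C4 become? The optimised structures have O9-C4 at 1.51 Å at the reactant end of the path and O9-C4 at 2.00 Å at the transition state. Do the other three bonds move with it, or does O9-C4 move alone? Charges are IAO charges and bond orders are Wiberg bond orders in the IAO basis, at B3LYP-D3(BJ)/def2-SVP. The breaking bond stands at a bond order of 0.43 for O9-C4 at the transition state, and O9-C4 has covered 53% of the way to its product bond order. The other three bonds show a bond order of 1.35 for O9-C3, a bond order of 1.11 for C6-C4 and a bond order of 1.55 for C3-C6. Where between reactant and product does this structure lie? The transition state is central. Do the bond changes come apart into separate stages? The path has a single stage.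

Which end of the breaking bond takes up electrons as it stretches? The oxygen end shows -0.40 e on O9 at the reactant end of the path and -0.48 e on O9 at the transition state. The carbon end shows 0.30 e on C4 at the reactant end of the path and 0.28 e on C4 at the transition state.

Now the climb itself. Barriers are counted from the minimum at the reactant end of the path; unless something else is named they are given in electronic energy, in the gas phase, at ωB97M-V/def2-TZVP//B3LYP-D3(BJ)/def2-SVP. For this ring, with the saddle point and the minima on both sides kept as optimised at B3LYP-D3(BJ)/def2-SVP, the barrier in electronic energy above the minimum at the reactant end of the path in the gas phase comes to 9.8 kcal/mol at B3LYP-D3(BJ)/def2-SVP, 8.8 kcal/mol at B3LYP-D3(BJ)/def2-TZVP, 16.5 kcal/mol at M06-2X/6-31G(d), 12.7 kcal/mol at PBE0-D3(BJ)/def2-SVP and 13.4 kcal/mol at ωB97M-V/def2-TZVP. How far does a surrounding medium move the barrier? Going from the gas phase to a conductor-like polarizable continuum model of acetonitrile at B3LYP-D3(BJ)/def2-SVP, in electronic energy, lowers the barrier, counted from the reactant at its lowest located minimum, by 1.5 kcal/mol. Next, going from the gas phase to the SMD (solvation model based on density) continuum model of acetonitrile at B3LYP-D3(BJ)/def2-SVP, in electronic energy, moves the barrier, counted from the reactant at its lowest located minimum, by 1.0 kcal/mol, which counts as about the same. And where does the step end? The path closes with a reaction energy in electronic energy between the minima at the two ends of the path at ωB97M-V/def2-TZVP//B3LYP-D3(BJ)/def2-SVP in the gas phase that comes to -24.2 kcal/mol.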